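Notes to self. The forecaster could see the structures, the bonds that change, the level, the medium and what was asked; it could see no number from the calculation.

The step as drawn: `[H]/N=C(\N)c1ccc(CNC(=O)[C@@H]2CC(C)(C)c3n2c(=O)c(N[C@@H](C)COC)n[c:2]3[Cl:4])cc1.C1CC[NH:5]C1>>[H]/N=C(\N)c1ccc(CNC(=O)[C@@H]2CC(C)(C)c3n2c(=O)c(N[C@@H](C)COC)n[c:2]3[NH+:5]2CCCC2)cc1.[Cl-:4]`. As drawn, the step is an attack of a neutral amine on a heteroaryl carbon that carries chlorine.

Reading the drawing: the substrate carries Cl4 on ring carbon C2, and N5 is the ring nitrogen of the pyrrolidine. C2 has a ring nitrogen as one neighbour, and the same ring also bears a carbonyl group and an amino substituent. C2-N5 forms and C2-Cl4 breaks. On the right-hand side N5 carries a formal positive charge and Cl4 is a chloride anion.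

The forecaster reasoned that no base was present, so charge would separate between an ammonium cation and chloride. The forecaster argued that this separation should cost energy in the gas phase. The forecaster thought that the ring nitrogen next to C2 could take up negative charge. The forecaster judged that the amino substituent and the lactam nitrogen would feed electron density into the ring. The forecaster pictured one concerted transition state with no stable addition intermediate. Nitrogen bonding should be well advanced there, while chloride should be only beginning to leave. The forecaster expected C2-N5 to be short for a bond in the making and C2-Cl4 to be clearly stretched. The forecaster reasoned that the barrier would combine an electronic cost of the charge-separating addition with an entropic penalty for bringing two molecules into one.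

For the energies, gas-phase free energy (low modes after Grimme, 298 K, 1 atm) is meant, measured from the separate molecules. A neural network potential named OrbMol v2 provided geometries and energies.

The step carries a 42.8 kcal/mol barrier. The blind forecast of 42.0 kcal/mol for the barrier came out 0.8 kcal/mol too low. The path began from one starting conformer.

GFN2-xTB provided charges and Wiberg bond orders. Between the two molecules, the substrate has taken up electron density at the transition state, and the pyrrolidine has given up electron density at the transition state.

Now the bond to nitrogen. For scale, the computation returns a C2-N5 separation of 1.48 Å at the path's product end. Next comes a bond order of 0.45 for C2-N5 in the transition state. The geometry shows C2-N5 of length 1.89 Å in the transition state. The forecast of 1.70 Å for C2-N5 ended up 0.19 Å too short.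

The bond to chlorine is the other one to read. Its reference value is C2-Cl4 measuring 1.74 Å at the reactant end. Beside it stands a bond order of 0.65 for C2-Cl4 at the saddle. The computed structure shows C2-Cl4 at 2.04 Å at the saddle. The guess of 2.35 Å for C2-Cl4 ended up 0.31 Å too long. The potential approximates ωB97M-V/def2-TZVPD. A fit to DFT on steps of this kind lowered the energy of the saddle point by three tenths of a kcal/mol. The drawing leaves out a hydrogen bond from a hydrogen on nitrogen of the pyrrolidine to an imine nitrogen of the substrate, present at the end.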